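What can be read off the drawings before any number is asked for? One partner, `[H]/N=[CH:2]\C`, carries H2 and a methyl group on its imine carbon C2. The other, `[H]/N=[C:9](\C)[OH:7]`, carries O7 and a methyl group on its imine carbon C9. Between reactants and products C9-C2 forms and O7-H2 forms, while C2-H2 breaks and C9-O7 breaks. The four reacting atoms make a ring of four at the saddle point. The products are the diimine `[H]/N=C(C)/C(C)=N/[H]` and `O`.

What is changed? Only the group on O7: hydrogen in one member, methyl in the other, whose partner reads `[H]/N=[C:9](\C)[O:7]C` and whose small product is `CO`. The varied group sits directly on an atom that gives up one bond and receives another.

What would one make of this from the structures alone? The forecaster reasoned that O7 has to accept H2 while partly bonded to C9. It reasoned that a methyl group would push electron density onto O7 and make it the better acceptor. It also expected the methyl group to soften the charge on the departing oxygen. Against this the forecaster thought that the added size and a slightly weaker electrophile at C9 would count for little. The forecaster therefore expected the methyl member to have the lower barrier, by a small gap.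

Before any energy can be weighed, its convention has to be known: barriers are counted from the separate reactants, each as the data set optimised it on its own; unless something else is named they are given in electronic energy, in the gas phase, at B3LYP-D3/TZVP. The energies are the RGD1 data set's own, at B3LYP-D3/TZVP; the set assigned each saddle point to its reaction with a trained classifier and reports no path followed from any of them at a DFT level; bond orders and charges are ours, at B3LYP-D3(BJ)/def2-SVP on the data set's geometries. On which member comes to what: the blind forecast that the methyl member would have the lower barrier holds: the barrier in electronic energy at B3LYP-D3/TZVP in the gas phase (above the separate reactants, each as the data set optimised it on its own) for the methyl member, 78.1 kcal/mol, is lower than that for the hydrogen member, 81.8 kcal/mol. For the size of the difference, the barrier in electronic energy at B3LYP-D3/TZVP in the gas phase (above the separate reactants, each as the data set optimised it on its own) of the methyl member lies 3.7 kcal/mol below that of the hydrogen member. The blind forecast of 2.0 kcal/mol for the gap by which the methyl member would lie below the other, both barriers taken in electronic energy at B3LYP-D3/TZVP in the gas phase (above the separate reactants, each as the data set optimised it on its own), came out 1.7 kcal/mol too small, which counts as a hit.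

What do the two saddle points look like bond by bond? That needs a measure: the bond orders are of Wiberg's kind, in the IAO basis, at B3LYP-D3(BJ)/def2-SVP on the data set's geometries. The changed group stands on O7. The bonds to ask about next are those of O7. In the methyl member, O7-H2 and C9-O7 are about equally far along at the transition state of the methyl member, and at the transition state of the methyl member, O7-H2 is further along than C9-C2. In the hydrogen member, at the transition state of the hydrogen member, O7-H2 is further along than C9-C2. Next comes the other bond of H2: at the transition state of the hydrogen member, C2-H2 is further along than C9-C2, and C2-H2 is further along than C9-O7 at the transition state of the hydrogen member. The methyl member has its own entries here: C2-H2 is further along than C9-C2 at the transition state of the methyl member, and C9-O7 is further along than C9-C2 at the transition state of the methyl member.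

Where does each saddle point stand between its two sides? The computed bond orders say that the transition state is central in both members. Set side by side, the two members are about the same in the mean share of their change in bond order that the four forming and breaking bonds have made, the share of its change in bond order that C9-C2 has made, the share of its change in bond order that O7-H2 has made, the share of its change in bond order that C2-H2 has made, the share of its change in bond order that C9-O7 has made and the synchronicity, all at the transition state. What remains to be asked is what separates the two sides of each step in energy: the reaction energy in electronic energy at B3LYP-D3/TZVP in the gas phase (between the molecules of the two sides, each as the data set optimised it on its own) for the hydrogen member, 3.5 kcal/mol, and that for the methyl member, 3.4 kcal/mol, are about the same.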